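What happens along the path of the reaction `c1coc([C:7](COC/[CH:2]=[CH:8]/[CH:5]=[CH2:1])=[CH2:3])n1>>c1coc([C@@:7]23COC[C@@H:2]2[CH:8]=[CH:5][CH2:1][CH2:3]3)n1`, and how high is its barrier? C7 carries the oxazole ring, the methylene end C3 joined to it by a double bond, and a chain of carbon, oxygen and carbon that runs on to C2. C2 is double-bonded to C8, C8 is singly bonded to C5, and C5 is double-bonded to the methylene end C1. The drawn product holds a six-membered ring fused to a five-membered ring with one oxygen. The step drawn here, read from left to right, is an intramolecular Diels-Alder reaction. Two bonds form, C1-C3 and C2-C7. C5-C8 rises to a double bond, while C1-C5, C8-C2 and C3-C7 each drop to a single bond. The transition state in question is the cis one.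

The forecaster reasoned that the two unsubstituted methylene ends C1 and C3 could approach freely. From the structures one would expect C1-C3 to form first. The forecaster argued that C2-C7 should lag because it would join two substituted carbons under the constraint of the short tether. The oxazole ring should lower the barrier by accepting electron density. A cis ring fusion should raise the barrier and move the transition state later. The forecaster concluded that the transition state would be central. It expected a single stage with one saddle point and no intermediate.

Now to the path itself. For its energies, the level is B3LYP-D3(BJ)/def2-SVP in the gas phase and the energies are given in electronic energy, unless something else is named; a barrier is counted from the minimum at the reactant end of the path. By bond order is meant the Wiberg bond order in the IAO basis, by charge the IAO charge. Take C1-C3 and C2-C7. At 2% of the stretch of the path in which the bonds change the electronic energy at B3LYP-D3(BJ)/def2-SVP in the gas phase is 7.4 kcal/mol above the minimum at the reactant end of the path, with C1-C3 at 2.65 Å (bond order 0.08), C2-C7 at 2.71 Å (0.04).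

Where does the transition state lie? The transition state lies at 40% of the stretch of the path in which the bonds change. What do C1-C3 and C2-C7 look like there? At 40% of the stretch of the path in which the bonds change the electronic energy at B3LYP-D3(BJ)/def2-SVP in the gas phase is 15.8 kcal/mol above the minimum at the reactant end of the path, with C1-C3 at 2.11 Å (bond order 0.44), C2-C7 at 2.43 Å (0.24). The climb to this saddle point comes out as a barrier in electronic energy above the minimum at the reactant end of the path at B3LYP-D3(BJ)/def2-SVP in the gas phase that comes to 15.8 kcal/mol. Beside it stands a barrier in electronic energy above the minimum at the reactant end of the path at ωB97M-V/def2-TZVP//B3LYP-D3(BJ)/def2-SVP in the gas phase that comes to 20.8 kcal/mol. On the height of the climb, the blind forecast of 22.0 kcal/mol for the barrier in electronic energy above the minimum at the reactant end of the path at B3LYP-D3(BJ)/def2-SVP in the gas phase came out 6.2 kcal/mol too high.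

The two new bonds come next. At the transition state, C1-C3 is further along than C2-C7. For their progress along the path, C1-C3 reaches half of its change at 43% of the stretch of the path in which the bonds change, and C2-C7 reaches half of its change at 59% of that stretch. The blind forecast that the transition state would be central does not hold: judged by how far the bond changes have come, the transition state is early. The forecast that C1-C3 would change before C2-C7 along the path has the numbers leaning in its favour: they put C1-C3 ahead, though not by enough on every measure for a firm call. As for the shape of the path, the forecast that the path would run in one stage holds: the path runs in one stage.

The next point again concerns C1-C3 and C2-C7. At 97% of the stretch of the path in which the bonds change the electronic energy at B3LYP-D3(BJ)/def2-SVP in the gas phase is 21.6 kcal/mol below the minimum at the reactant end of the path, with C1-C3 at 1.56 Å (bond order 0.98), C2-C7 at 1.75 Å (0.86). The point at 97% of that stretch is not the path's end: its energy stands 15.1 kcal/mol above the minimum at the product end of the path. The calculation gives a reaction energy in electronic energy between the minima at the two ends of the path at B3LYP-D3(BJ)/def2-SVP in the gas phase that comes to -36.7 kcal/mol.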